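`C1CC1[C:5]#[N+:7][O-:1].C[C:8]1=[CH:9]C1`

The bonds to make are C5-C9 and O1-C8, and you read them off this reaction: `C1CC1[C:5]#[N+:7][O-:1].C[C:8]1=[CH:9]C1>>C[C@:8]12C[C@H:9]1[C:5](C1CC1)=[N:7][O:1]2`. As drawn, from left to right, this step is a 1,3-dipolar cycloaddition of a nitrile oxide to an alkene.

What are the two molecules? On the left stands `[O-:1][N+:7]#[C:5]C1CC1`, the nitrile oxide. Its reacting chain runs from C5 through N7 to O1. C5 is triple-bonded to N7, N7 carries a formal positive charge, and O1, singly bonded to N7, carries a formal negative charge. What sits on C5? A cyclopropyl group. The partner is `C[C:8]1=[CH:9]C1`, the alkene, a three-membered ring of C8, C9 and one methylene carbon. The double bond C9-C8 lies inside that ring. C8 bears a methyl group, and C9 bears one hydrogen.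

Which end joins which? C5 joins C9, the ring carbon with the hydrogen, and O1 joins C8, the ring carbon with the methyl group. C5-N7 drops to a double bond. C9-C8 drops to a single bond. And O1-N7? It is drawn single on both sides, and the formal charges on N7 and O1 are gone in the product.

That product, `C[C@:8]12C[C@H:9]1[C:5](C1CC1)=[N:7][O:1]2`, has a new five-membered ring of O1, N7, C5, C9 and C8, fused along C9-C8 to the three-membered ring of the alkene. C8 now bears O1, its methyl group, C9 and the methylene carbon. C9 bears C5, its hydrogen, C8 and the methylene carbon. C5 bears C9, its cyclopropyl group and a double bond to N7, and O1 links N7 to C8.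

Barriers from the separated molecules, in electronic energy, in the gas phase, on geometries optimised at B3LYP-D3(BJ)/def2-SVP. From B3LYP/def2-SVP to B3LYP-D3(BJ)/def2-SVP this step's barrier goes from 12.1 kcal/mol to 6.0 kcal/mol: by -6.1 kcal/mol. The class's own record, 1,453 steps computed alike: a median move of -7.7 kcal/mol, eight of ten from -9.1 kcal/mol to -6.3 kcal/mol: this step lies over the upper end of that span. Add the class's median to a barrier at B3LYP/def2-SVP: in eight of ten or more of these steps the sum lay within 1.4 kcal/mol of the barrier at B3LYP-D3(BJ)/def2-SVP; on a next step of the class allow for as much. Tried on this step: 4.4 kcal/mol expected, 6.0 kcal/mol found at B3LYP-D3(BJ)/def2-SVP: off by 1.6 kcal/mol, outside the allowance.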